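The forecaster could see the structures, the bonds that change and the question put to it; it could see no number of the calculation. The reaction as drawn is `CC[CH:2](CC)[CH2:5][Se@:7](C)=[O:9]>>CC[C:2](CC)=[CH2:5].C[Se:7][OH:9]`. The step drawn here, read from left to right, is a selenoxide syn elimination. In the reactant `CC[CH:2](CC)[CH2:5][Se@:7](C)=[O:9]`, Se7 carries O9, a methyl group and C5; C5 is joined to C2, and C2 bears H2 and two ethyl groups. The H2-O9 bond forms, while the H2-C2 and C5-Se7 bonds break, C2-C5 rises to a double bond, and Se7-O9 drops to a single bond. The two products are the alkene `[CH2:5]=[C:2](CC)CC` and `C[Se:7][OH:9]`, which holds the former H2 on O9 and the methyl group on Se7.

The forecaster reasoned that H2 would be relatively easy to remove from a tertiary carbon. It reasoned that the two ethyl groups on C2 would stabilise the developing double bond. From these two points the forecaster concluded that the barrier should sit toward the lower end of its range. The forecaster assumed that the transition state would lose rotational freedom, which would put the free energy barrier somewhat above the electronic one. The C5-Se7 bond was thought to be long and weak. The forecaster argued that this bond would have to be stretched considerably at the transition state for the alkene to develop. The breaking H2-C2 bond should lengthen as well, with the oxygen quite basic and the hydrogen tertiary. The forecaster concluded that both bonds would be partly broken and the geometry intermediate, and that the transition state would be central.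

The calculation now takes over, with the height of the step as the first question. Energies are given in free energy (harmonic, 1 atm) at ωB97M-V/def2-TZVP//B3LYP-D3(BJ)/def2-SVP in the gas phase and a barrier is counted from the reactant at its lowest located minimum, unless something else is named. From `CCC(CC)C[Se@](C)=O` to the saddle point the calculation gives a barrier that comes to 23.8 kcal/mol in free energy (harmonic, 1 atm) above the reactant at its lowest located minimum at ωB97M-V/def2-TZVP//B3LYP-D3(BJ)/def2-SVP in the gas phase. The blind forecast of 22.0 kcal/mol for the barrier in free energy (harmonic, 1 atm) above the reactant at its lowest located minimum at ωB97M-V/def2-TZVP//B3LYP-D3(BJ)/def2-SVP in the gas phase lies 1.8 kcal/mol under the calculated value and counts as a hit. The step as a whole comes with a reaction energy that comes to -15.2 kcal/mol in free energy (harmonic, 1 atm) between the separate, relaxed molecules of the two sides at ωB97M-V/def2-TZVP//B3LYP-D3(BJ)/def2-SVP in the gas phase.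

Geometry comes next, starting at the hydrogen on C2. The optimised reactant has an H2-C2 distance of 1.11 Å at the reactant end of the path, and the saddle point has an H2-C2 distance of 1.30 Å at the transition state. The forecast of 1.32 Å for H2-C2 is 0.02 Å longer than the calculated value and counts as a hit. The bond to selenium is the next one to read. The structure starts with a C5-Se7 distance of 2.03 Å at the reactant end of the path and arrives at a C5-Se7 distance of 2.50 Å at the transition state. The forecast of 2.45 Å for C5-Se7 is 0.05 Å shorter than the calculated value and counts as a hit. On the receiving side of the hydrogen, the path runs from an H2-O9 distance of 1.32 Å to an H2-O9 distance of 0.98 Å at the product end of the path. The saddle point also has an angle H2-C2-C5-Se7 of -1° at the transition state.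

Electron distribution is the next thing to read off. Charges are IAO charges and bond orders are Wiberg bond orders in the IAO basis, at B3LYP-D3(BJ)/def2-SVP. Se7 carries a charge of 1.07 e on Se7 at the reactant end of the path and a charge of 0.70 e on Se7 at the transition state. C5 carries a charge of -0.39 e on C5 at the reactant end of the path and a charge of -0.27 e on C5 at the transition state. H2 carries a charge of 0.14 e on H2 at the reactant end of the path and a charge of 0.22 e on H2 at the transition state.

The bonds themselves come next. The bond order of H2-C2 at the transition state, 0.49, and that of C5-Se7, 0.45, are about the same. Beside these stand a bond order of 0.38 for H2-O9 at the transition state and a bond order of 1.32 for C2-C5. How far the bonds have travelled at the saddle point, and how the path is shaped, remains as the last question. The three forming and breaking bonds have made 46% of their change in bond order on average. At the transition state, H2-O9, H2-C2 and C5-Se7 are about equally far along. The path runs in one stage, and along the path H2-C2 and H2-O9 change together. The blind forecast that the transition state would be central holds: the saddle point is central.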